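Start with the groups at the reacting atoms, as drawn in `NOC(=O)[CH:6]=[C:3]=O.[CH4:9]>>NOC(=O)[CH2:6][C:3](=O)[CH3:9]`: C6 bears one hydrogen and the carbonyl carbon of an ester group, C3 bears the ketene oxygen, and C9 is the carbon of methane, with H9 as one of its four hydrogens. A carbon-carbon bond forms, a carbon-hydrogen bond forms, a carbon-hydrogen bond breaks and a carbon-carbon double bond becomes a single bond: this pattern the step shares with the other members of its class, steps that start from two molecules, all from a public data set, all recomputed alike. The class takes in which changing bonds share an atom and leaves out all else in a structure; in size the members go up to 10 non-hydrogen atoms. Now the step itself, for my own later reference. The ketene `NOC(=O)[CH:6]=[C:3]=O` has a double bond C6-C3 and a second double bond from C3 to its oxygen. The single-bonded oxygen of the ester group carries an amino group, so the chain beyond C6 runs through the carbonyl carbon and that oxygen to a terminal nitrogen. The partner, methane `[CH4:9]`, brings only its carbon and hydrogens. Two bonds form and one breaks: C9-H9 breaks, C6-H9 forms, C9-C3 forms, and C6-C3 drops to a single bond. At the saddle point C3, C6, H9 and C9 form a ring of four atoms. In the product `[CH3:9][C:3](=O)[CH2:6]C(=O)ON`, C3 is a ketone carbon bearing the new methyl group C9, and C6 is a methylene carbon between two carbonyl carbons, with the former H9 as its new hydrogen. Gas phase, electronic energies, barriers from the separated molecules; the geometries come from B3LYP-D3(BJ)/def2-SVP. This step's barrier reads 64.6 kcal/mol at M06-2X/def2-TZVP and 65.4 kcal/mol at ωB97M-V/def2-TZVP, a move by +0.8 kcal/mol. Its class, 86 steps computed alike, has a median of -0.3 kcal/mol for that change, with eight of ten from -1.8 kcal/mol to +0.8 kcal/mol: this step lies at the upper edge of that span. In the median the class hardly moves, by -0.3 kcal/mol: what matters is the allowance; for a next step of this class computed alike, add the class's median to its barrier at M06-2X/def2-TZVP and allow 1.5 kcal/mol either way for the barrier at ωB97M-V/def2-TZVP: eight of ten or more of the counted steps lay inside. Taken as it is, this step's barrier at M06-2X/def2-TZVP misses the one at ωB97M-V/def2-TZVP by 0.8 kcal/mol; with the median added the sum reads 64.3 kcal/mol and misses by 1.1 kcal/mol: within the allowance; on this step the median added makes the miss larger, not smaller. This step is itself among the 86 steps counted.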